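I look at the drawing: `Cn1c(cc(c(c1)O)=O)C[N:2](CCCNc1ccnc2c1ccc(Cl)c2)CCC[CH2:9][Br:1]>>[N+:2]1(CCCNc2c3c(ncc2)cc(Cl)cc3)(Cc2cc(c(cn2C)O)=O)CCC[CH2:9]1.[Br-:1]`.

First thought, before any number: the forecaster reasoned that a neutral molecule would become separated charges. In kind, the step is a displacement of bromide by an amine of the same chain, which closes a ring.

I read the two sides. In the reactant N2 carries three carbon groups, and one of them is a four-carbon chain that ends at C9, which bears Br1. N2-C9 forms and C9-Br1 breaks. The product is a cation with a new five-membered ring. Bromide stands beside it as an anion.

Now the forecaster's reasoning, step by step. The forecaster expected several features to lower the barrier against a simple case between two molecules. The amine nitrogen should be a fairly basic attacker. The forecaster assumed that its substituent with the methylated ring would withdraw a little. C9 should be open to attack as a primary carbon. Bromide should be a good leaving group. The forecaster reasoned that the tether would hold the reacting ends close. It expected the tether to bend the angle at C9 away from linear at a small cost. The forecaster judged that the large framework would help the dipolar transition state. The amine hydrogen or the hydroxyl group might also reach the departing bromide. The forecaster concluded with a single expected figure for the barrier.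

Then the geometry. The transition state should lie late, with heavy ionic character. C9-Br1 should be stretched beyond its normal length. N2-C9 should be longer than its final length, and the forecaster thought the five-membered geometry would bring N2 fairly close.

I turn to the calculation. The origin of energies and geometries is OrbMol v2, a neural network potential. Energies are gas-phase electronic energy, measured from the starting minimum, save where noted.

The height first. For this ring closure I write down a barrier of 30.1 kcal/mol. The blind guess of 22.0 kcal/mol for the barrier proved 8.1 kcal/mol too low. The other energy to note is a reaction energy of 13.7 kcal/mol, between the minima at either end, where the products stay together as an ion pair. The path was followed from a single initial conformer.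

Now the saddle point itself. Wiberg bond orders were taken from GFN2-xTB. I note a bond order of 0.35 for N2-C9 at the saddle point and a bond order of 0.54 for C9-Br1.

Next the carbon-bromine bond. The reactant has C9-Br1 measuring 1.95 Å at the reactant end of the path. The saddle point has C9-Br1 of length 2.51 Å at the saddle point. The forecast of 2.55 Å for C9-Br1 was 0.04 Å too long.

Last the new carbon-nitrogen bond. The product has N2-C9 measuring 1.52 Å at the product end. The saddle point has N2-C9 measuring 1.99 Å at the saddle point. The forecast of 2.05 Å for N2-C9 proved 0.06 Å too long. The potential imitates ωB97M-V/def2-TZVPD. The reaction energy is uphill only because nothing solvates the ions in the gas phase: in a polar solvent such a ring closure runs downhill, to the ammonium salt.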